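Student: What exactly do I quote as "the barrier" of this step, when one saddle point carries several numbers?

Tutor: Start with the bonds that change in `CO[C@@:5]12[CH:2]=[CH:7][C@@H:4]([O:3][C:6]1=O)[C:11](OC)=[C:1]2C>>CO[c:5]1[cH:2][cH:7][cH:4][c:11](OC)[c:1]1C.O=[C:6]=[O:3]`. Two bonds break, C5-C6 and C4-O3. C6 and O3 are the two atoms of the bridge between C5 and C4, and C6 also carries the carbonyl oxygen, so once both bonds are gone that bridge leaves as carbon dioxide, and O3-C6 rises to a double bond. The ring through C5, C2, C7, C4, C11 and C1 keeps all its atoms and ends as the benzene ring of the product, with a methoxy group on C5, a methyl group on C1 and a second methoxy group on C11. As drawn, from left to right, this step is a retro-Diels-Alder loss of carbon dioxide from the bicyclic adduct of a 2-pyrone and an alkyne.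

So how high is the saddle point between these two ends? And what becomes of that height as we go from one kind of energy to the next? Every number that comes now belongs to one and the same saddle point, and only the kind of energy changes. For what comes, barriers are counted from the minimum at the reactant end of the path; unless something else is named they are given in electronic energy, in the gas phase, at ωB97M-V/def2-TZVP//B3LYP-D3(BJ)/def2-SVP.

Take the bare electronic energy as the starting rung: here the calculation gives a barrier in electronic energy above the minimum at the reactant end of the path at ωB97M-V/def2-TZVP//B3LYP-D3(BJ)/def2-SVP in the gas phase that comes to 17.2 kcal/mol. With zero-point energy included, the step has a barrier in electronic energy with zero-point energy above the minimum at the reactant end of the path at ωB97M-V/def2-TZVP//B3LYP-D3(BJ)/def2-SVP in the gas phase that comes to 15.9 kcal/mol. Enthalpy is the next kind on the ladder, and for it the step shows a barrier in enthalpy above the minimum at the reactant end of the path at ωB97M-V/def2-TZVP//B3LYP-D3(BJ)/def2-SVP in the gas phase that comes to 15.8 kcal/mol.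

Now the quantity that many people mean when they say "barrier". The free energy of activation is the difference in Gibbs free energy between the saddle point and the reactant, and it is the quantity that enters the rate constant in transition-state theory. In the harmonic treatment, the computed result is a barrier in free energy (harmonic, 1 atm) above the minimum at the reactant end of the path at ωB97M-V/def2-TZVP//B3LYP-D3(BJ)/def2-SVP in the gas phase that comes to 16.1 kcal/mol. The treatment of the low modes is the next choice, and it yields a barrier in free energy (low modes after Grimme, 1 atm) above the minimum at the reactant end of the path at ωB97M-V/def2-TZVP//B3LYP-D3(BJ)/def2-SVP in the gas phase that comes to 15.9 kcal/mol.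

One choice remains, the standard state. Under the other standard state, the harmonic treatment gives a barrier in free energy (harmonic, 1 M) above the minimum at the reactant end of the path at ωB97M-V/def2-TZVP//B3LYP-D3(BJ)/def2-SVP in the gas phase that comes to 16.1 kcal/mol. The low modes after Grimme give a barrier in free energy (low modes after Grimme, 1 M) above the minimum at the reactant end of the path at ωB97M-V/def2-TZVP//B3LYP-D3(BJ)/def2-SVP in the gas phase that comes to 15.9 kcal/mol.

Where does the step lead? The step shows a -60.6 kcal/mol reaction energy in electronic energy between the minima at the two ends of the path at B3LYP-D3(BJ)/def2-SVP in the gas phase. It also carries a -54.8 kcal/mol reaction energy in electronic energy between the minima at the two ends of the path at ωB97M-V/def2-TZVP//B3LYP-D3(BJ)/def2-SVP in the gas phase.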